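Bonds to make and break in `CC(C)(C)[C:7]#[CH:1].C[S:6][OH:2]>>CC(C)(C)/[CH:7]=[CH:1]/[S@:6](C)=[O:2]`: O2-H2 breaks, H2 passes to C7 in the new C7-H2 bond, and S6 joins C1 in the new C1-S6 bond. The alkyne partner is terminal: C1 is the end carbon and carries a hydrogen, C7 is the inner carbon and carries a tert-butyl group, whose quaternary carbon stands right next to the triple bond. The other molecule is methanesulfenic acid: S6 carries a methyl group and a single bond to O2, and O2 carries H2. Note to self: the moving hydrogen and the incoming sulfur sit two bonds apart in the acid, and the two carbons they go to are the two ends of the alkyne's triple bond. New in the product: C7-C1 drops to a double bond, C7 bears the former H2, C1 bears S6, and S6, now a stereocentre, holds O2 by a sulfur-oxygen double bond.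

For this reaction's class there is a card (the numbers of one class's reactions, counted together), made from 30 reactions that we computed ourselves; as drawn, each is a syn addition of a sulfenic acid to an alkyne over five centres, giving the vinyl sulfoxide; all of them pair a terminal alkyne with methanesulfenic acid or another sulfenic acid; for each the path counted is the one that forms the new stereogenic double bond in the (E) form; their size: 6 to 12 non-hydrogen atoms in all. All energies here are electronic, at ωB97M-V/def2-TZVP//B3LYP-D3(BJ)/def2-SVP in the gas phase, and a barrier is measured from the separated molecules. The card's barriers have a median of 14.8 kcal/mol; eight of ten lie between 10.9 kcal/mol and 16.9 kcal/mol. The card checks itself: one member is left out and estimated by the median of the rest, and so each in turn; the mean miss is 1.7 kcal/mol, and for 60% of the members the estimate comes within two kcal/mol. For this reaction, left out of the count, the card says 14.7 kcal/mol. The calculation on this reaction itself puts the barrier at 15.4 kcal/mol. Held against the range that eight in ten of the card's barriers fill, this barrier lies inside it. Estimate and calculation lie 0.7 kcal/mol apart, the estimate too low; on the mean the card errs by 1.7 kcal/mol, so this miss is the smaller. At the saddle point, for C7-H2 eight of ten of the card's reactions have 1.43 Å to 1.56 Å, the card estimates 1.46 Å, and the calculation gives 1.44 Å; for C1-S6 eight of ten of the card's reactions have 2.31 Å to 2.37 Å, the card estimates 2.33 Å, and the calculation gives 2.36 Å; for O2-H2 eight of ten of the card's reactions have 1.10 Å to 1.17 Å, the card estimates 1.16 Å, and the calculation gives 1.17 Å.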